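`C[C@@:2]1(C(F)F)[CH:5]=[CH:1][C:9]1=O`

As drawn, C2 carries a methyl group and a difluoromethyl group, and C9 carries the carbonyl oxygen. Each of C5 and C1 carries one hydrogen, and these two carbons are double-bonded to one another. The ring of the reactant has four members, all of them carbon. Within it C2 is bonded to C9 and to C5, and C1 is bonded to C9. The two fluorines stand on the carbon of the difluoromethyl group, one bond out from C2.

The step is `C[C@@:2]1(C(F)F)[CH:5]=[CH:1][C:9]1=O>>C/[C:2](C(F)F)=[CH:5]/[CH:1]=[C:9]=O`. As drawn, from left to right, this step is an electrocyclic ring opening of a cyclobutenone to a vinylketene.

In the drawing C9-C2 breaks. C1-C5 drops to a single bond, C5-C2 rises to a double bond, and C9-C1 rises to a double bond. C9 then has two double bonds, one to C1 and one to oxygen. On the right-hand side the ring is gone: an open chain runs from C2 through C5 and C1 to C9. Neither the methyl group nor the difluoromethyl group takes part in any drawn bond change; both stay on C2 on each side of the arrow.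

What the drawings leave open is how high the path climbs and where along it the transition state comes. Throughout, barriers are counted from the minimum at the reactant end of the path; unless something else is named they are given in electronic energy, in the gas phase, at B3LYP-D3(BJ)/def2-SVP. In what comes, by bond order is meant the Wiberg bond order in the IAO basis.

The atoms to look at are C9 and C2. In the calculation, the point at 4% of the stretch of the path in which the bonds change has an electronic energy at B3LYP-D3(BJ)/def2-SVP in the gas phase of 6.2 kcal/mol above the minimum at the reactant end of the path, with 1.67 Å for C9-C2 (bond order 0.83).

How far along the stretch does C9-C2 make its change? C9-C2 reaches half of its change at 56% of the stretch of the path in which the bonds change.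

Where does the transition state lie? The transition state comes at 63% of that stretch. Judged by how far the bond changes have come, the transition state is late. Along the path the bonds change in one stage.

How high does the path reach? The path carries a barrier of 23.7 kcal/mol at B3LYP-D3(BJ)/def2-SVP in the gas phase, in electronic energy, above the minimum at the reactant end of the path. Beside it stands a barrier of 26.9 kcal/mol at ωB97M-V/def2-TZVP//B3LYP-D3(BJ)/def2-SVP in the gas phase, in electronic energy, above the minimum at the reactant end of the path.

The atoms C9 and C2 come up once more. Next, the point at 95% of the stretch of the path in which the bonds change has an electronic energy at B3LYP-D3(BJ)/def2-SVP in the gas phase of 15.1 kcal/mol above the minimum at the reactant end of the path, with 2.46 Å for C9-C2 (bond order 0.12).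

At 95% of that stretch the path is not yet at its end: the energy there lies 20.1 kcal/mol above the minimum at the product end of the path. The calculation gives a -5.0 kcal/mol reaction energy at B3LYP-D3(BJ)/def2-SVP in the gas phase, in electronic energy, between the minima at the two ends of the path.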